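`[H]/[N:6]=[C:4](N)/[CH:9]=[C:3](/C#C)[NH2:2]`

What has to be known about a hydrogen that changes its nitrogen? Start with the ring in which it happens. The reacting atoms H2, N2, C3, C9, C4 and N6 form a ring of six atoms at the transition state, and every bond that changes lies on it. The reactant is `[H]/[N:6]=[C:4](N)/[CH:9]=[C:3](/C#C)[NH2:2]`, the product `[H]/[N:2]=[C:3](\C#C)[CH:9]=[C:4](N)[NH2:6]`.

Read the drawings. In the reactant H2 sits on N2, an amino nitrogen attached to C3, and C3 also carries the ethynyl group. C3 is joined to C9 by a double bond. C9 is joined to C4, which bears an amino group of its own and a double bond to N6. In the product the former H2 sits on N6. N6-H2 forms. N2-H2 breaks. C3-N2 rises to a double bond, C3-C9 drops to a single bond, C4-C9 rises to a double bond, and C4-N6 drops to a single bond. The ethynyl group and the amino group on C4 are drawn alike on both sides.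

That leaves open what no drawing tells. Where does H2 stand between the two nitrogens at a given point of the path? Where on the path does the transition state lie? How high is it? Does the path run in one stage or in several?

None of this can be asked without fixing the terms. For the bonds, bond orders are Wiberg bond orders in the IAO basis and charges are IAO charges. For the energies, unless something else is named, an energy here is an electronic energy at B3LYP-D3(BJ)/def2-SVP in the gas phase, and a barrier is counted from the minimum at the reactant end of the path.

Now walk from the reactant end, and look at H2 and its two nitrogen neighbours: at 22% of the stretch of the path in which the bonds change the electronic energy at B3LYP-D3(BJ)/def2-SVP in the gas phase is 1.6 kcal/mol above the minimum at the reactant end of the path, with N6-H2 at 1.61 Å (bond order 0.18), N2-H2 at 1.05 Å (0.72).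

The next thing to know is where the top of the path is. According to the calculation, the transition state lies at 53% of the stretch of the path in which the bonds change. At that place the two distances from H2 to its nitrogens are what to look at: at 53% of the stretch of the path in which the bonds change the electronic energy at B3LYP-D3(BJ)/def2-SVP in the gas phase is 6.3 kcal/mol above the minimum at the reactant end of the path, with N6-H2 at 1.26 Å (bond order 0.47), N2-H2 at 1.29 Å (0.44). How is such a position to be classed? Judged by how far the bond changes have come, the transition state is central.

A sceptic also asks where each of the two bonds to H2 has its midpoint of change. For the forming bond, N6-H2 reaches half of its change at 52% of the stretch of the path in which the bonds change. For the breaking bond, N2-H2 reaches half of its change at 52% of that stretch.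

Is there any intermediate stop on the way? In the computed profile the path has a single stage.

Then the height. The path itself has a barrier in electronic energy above the minimum at the reactant end of the path at B3LYP-D3(BJ)/def2-SVP in the gas phase that comes to 6.3 kcal/mol. A second treatment on the same geometries yields a barrier in electronic energy above the minimum at the reactant end of the path at ωB97M-V/def2-TZVP//B3LYP-D3(BJ)/def2-SVP in the gas phase that comes to 8.4 kcal/mol.

What remains is the product end, where H2 and the same two nitrogens are the atoms to inspect once again: at 96% of the stretch of the path in which the bonds change the electronic energy at B3LYP-D3(BJ)/def2-SVP in the gas phase is 2.5 kcal/mol above the minimum at the reactant end of the path, with N6-H2 at 1.04 Å (bond order 0.74), N2-H2 at 1.68 Å (0.16).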